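Notes to self on this step. Bonds to make and break, read off `O=[c:2]1[o:4][c:3](-c2ccc(Cc3ccccc3)o2)[n:1][s:6]1>>O=[C:2]=[O:4].c1ccc(Cc2ccc([C:3]#[N+:1][S-:6])o2)cc1`: C3-O4 breaks, S6-C2 breaks, and the drawing shows none to make. On the left, C2, O4, C3, N1 and S6 make up a five-membered ring. C2 carries a carbonyl oxygen outside the ring, and C3 carries a furan ring, which in turn has a benzyl group on it. Cut the two bonds and the ring comes apart into two molecules. C2 leaves with O4 and its carbonyl oxygen as `O=[C:2]=[O:4]`. C3 keeps N1, N1 keeps S6, and the furan and benzyl part stays as drawn, giving `[S-:6][N+:1]#[C:3]c1ccc(Cc2ccccc2)o1`. That right-hand molecule is drawn with a triple bond between C3 and N1, a formal plus on N1 and a formal minus on S6. C2 ends up bonded to its two oxygens alone, and S6 ends up terminal, bonded to N1 only.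

The step drawn here, read from left to right, is a loss of carbon dioxide from a 1,3,4-oxathiazol-2-one to a nitrile sulfide.

The saddle point and the minima on both sides were optimised at B3LYP-D3(BJ)/def2-SVP, the geometry's own level. Each of the other two levels here is a single point on those geometries. Open questions for these notes: how high is the saddle point above the ring, what is the energy of the step from end to end, and how far do those two numbers differ from level to level?

To fix the convention: energies are given in electronic energy at B3LYP-D3(BJ)/def2-SVP in the gas phase, unless something else is named, and a barrier is counted from the reactant at its lowest located minimum. For this saddle point, the calculation gives a 35.0 kcal/mol barrier in electronic energy above the reactant at its lowest located minimum at B3LYP-D3(BJ)/def2-SVP in the gas phase. End to end, the step comes out with a reaction energy in electronic energy between the separate, relaxed molecules of the two sides at B3LYP-D3(BJ)/def2-SVP in the gas phase that comes to 13.4 kcal/mol.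

Next, a change of basis set: B3LYP-D3(BJ)/def2-TZVP, with the geometries left as they are. Its single points give a 34.4 kcal/mol barrier in electronic energy above the reactant at its lowest located minimum at B3LYP-D3(BJ)/def2-TZVP//B3LYP-D3(BJ)/def2-SVP in the gas phase. For the whole step there is a reaction energy in electronic energy between the separate, relaxed molecules of the two sides at B3LYP-D3(BJ)/def2-TZVP//B3LYP-D3(BJ)/def2-SVP in the gas phase that comes to 11.0 kcal/mol. How far does that barrier sit from the first one? In electronic energy in the gas phase, the change from B3LYP-D3(BJ)/def2-SVP to B3LYP-D3(BJ)/def2-TZVP//B3LYP-D3(BJ)/def2-SVP moves the barrier, counted from the reactant at its lowest located minimum, by 0.6 kcal/mol, which counts as about the same.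

Now a change of functional: ωB97X-D/def2-SVP, on those geometries again. The saddle point here comes out with a 41.8 kcal/mol barrier in electronic energy above the reactant at its lowest located minimum at ωB97X-D/def2-SVP//B3LYP-D3(BJ)/def2-SVP in the gas phase. The whole step carries a reaction energy in electronic energy between the separate, relaxed molecules of the two sides at ωB97X-D/def2-SVP//B3LYP-D3(BJ)/def2-SVP in the gas phase that comes to 18.0 kcal/mol. And the distance from the first barrier? In electronic energy in the gas phase, the change from B3LYP-D3(BJ)/def2-SVP to ωB97X-D/def2-SVP//B3LYP-D3(BJ)/def2-SVP raises the barrier, counted from the reactant at its lowest located minimum, by 6.8 kcal/mol. Outside that comparison, ωB97M-V/def2-TZVP, which benchmarks usually find more accurate, gives this step a barrier of 42.7 kcal/mol and a reaction energy of +21.8 kcal/mol on the same geometries.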